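Notes to self: structures before numbers. In `CC(C)/[C:9](C)=[S+:6]/[O-:3]` C9 carries a methyl and an isopropyl group and is double-bonded to S6, which carries O3. S6 has the formal positive charge and O3 the formal negative one. The other partner, `FC(F)(F)[C:8]#[CH:7]`, is an alkyne: C7 is the terminal carbon with its hydrogen, and C8 carries the trifluoromethyl group. So C9 bears no hydrogen, and the two ends of the alkyne are different.

C9 and O3 both have to bond to the alkyne, and that closes a ring of five atoms: C9, S6, O3 and the two alkyne carbons. The fork lies in which end goes where. On the path named substituted carbon at carbon, C9-C8 forms and O3-C7 forms: `CC(C)/[C:9](C)=[S+:6]/[O-:3].FC(F)(F)[C:8]#[CH:7]>>CC(C)[C@:9]1(C)[S:6][O:3][CH:7]=[C:8]1C(F)(F)F`. On the path named substituted carbon at oxygen, C9-C7 forms and O3-C8 forms: `CC(C)/[C:9](C)=[S+:6]/[O-:3].FC(F)(F)[C:8]#[CH:7]>>CC(C)[C@@:9]1(C)[S:6][O:3][C:8](C(F)(F)F)=[CH:7]1`. The ring from the carbon path is `CC(C)[C@:9]1(C)[S:6][O:3][CH:7]=[C:8]1C(F)(F)F`, with the trifluoromethyl group on the ring carbon bonded to C9. The ring from the oxygen path is `CC(C)[C@:9]1(C)[CH:7]=[C:8](C(F)(F)F)[O:3][S:6]1`, with that group on the ring carbon bonded to O3.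

The forecaster reasoned that the two alkyl groups on C9 would push electron density into the carbon-sulfur-oxygen unit. It thought that the filled orbital of that unit and the empty orbital of the alkyne would control the pairing. It reasoned that O3 would be the nucleophilic end and that the empty orbital would have its larger lobe on C7. The forecaster expected that a negative charge would develop on C8 beside the trifluoromethyl group. The forecaster expected that O3 reaching for C7 and C9 closing onto C8 would be the electronic match. The forecaster judged that C9 meeting the substituted C8 would carry a penalty at that end. The forecaster judged that the electronic preference would win by a margin kept small by that penalty.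

Unless something else is named, an energy here is an electronic energy at ωB97M-V/def2-TZVP on geometries from B3LYP-D3(BJ)/def2-SVP in the gas phase, and a barrier is counted from the separated molecules. On the direction of the gap, the blind forecast that the substituted carbon at carbon path would have the lower barrier holds: the barrier in electronic energy above the separated molecules at ωB97M-V/def2-TZVP//B3LYP-D3(BJ)/def2-SVP in the gas phase on the substituted carbon at carbon path, 19.5 kcal/mol, is lower than that on the substituted carbon at oxygen path, 22.2 kcal/mol. The blind forecast of 2.0 kcal/mol for the gap by which the substituted carbon at carbon path would lie below the other, both barriers taken in electronic energy above the separated molecules at ωB97M-V/def2-TZVP//B3LYP-D3(BJ)/def2-SVP in the gas phase, came out 0.7 kcal/mol too small, which counts as a hit.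

Now the saddle points, where the reacting atoms form a ring of five atoms in both cases. The optimised structure on the carbon side has 2.43 Å for C9-C8 and 1.97 Å for O3-C7 at the transition state of the substituted carbon at carbon path. Its rival on the oxygen side shows 2.25 Å for C9-C7 and 2.12 Å for O3-C8 at the transition state of the substituted carbon at oxygen path.

Setting the two barriers side by side, the barrier in electronic energy above the separated molecules at ωB97M-V/def2-TZVP//B3LYP-D3(BJ)/def2-SVP in the gas phase of the substituted carbon at oxygen path lies 2.7 kcal/mol above that of the substituted carbon at carbon path. The substituted carbon at carbon path is favoured over the substituted carbon at oxygen path, of the paths computed.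

What about the saddle points themselves? By bond order is meant the Wiberg bond order in the IAO basis, at B3LYP-D3(BJ)/def2-SVP. On where each one sits along its path, the transition state is early in both paths. As for the forming bonds, the two paths are about the same in the mean share of their change in bond order that the two forming bonds have made and the synchronicity, all at the transition state.

Next the two rings as products: the reaction energy in electronic energy between the separate, relaxed molecules of the two sides at ωB97M-V/def2-TZVP//B3LYP-D3(BJ)/def2-SVP in the gas phase on the substituted carbon at oxygen path, -52.9 kcal/mol, is higher than that on the substituted carbon at carbon path, -56.1 kcal/mol. Last, the same two saddle points once more: the barrier in electronic energy above the separated molecules at B3LYP-D3(BJ)/def2-SVP in the gas phase on the substituted carbon at oxygen path, 12.6 kcal/mol, is higher than that on the substituted carbon at carbon path, 8.3 kcal/mol.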